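The bonds to be made and broken are read from the labelled reaction `C[S@+:6]([CH2-:8])[C:9](C)(C)[CH3:2]>>C[S:6][CH3:8].C[C:9](C)=[CH2:2]`. H2-C8 forms. H2-C2 breaks. C9-S6 breaks. The step drawn here, read from left to right, is an alpha',beta elimination of a free sulfonium ylide over five centres, the ylide carbon taking the beta hydrogen, giving an alkene and a sulfide. The reactant `C[S@+:6]([CH2-:8])[C:9](C)(C)[CH3:2]` is an overall neutral sulfonium ylide: S6 carries the formal positive charge, and the methylene carbon C8 bonded to it carries the formal negative charge. The tert-butyl group is attached to S6 through its central carbon C9. C2 is one of the three methyl carbons of that group, alike as drawn, and H2 is one of the hydrogens on C2. The ylide is drawn with a defined configuration at S6, a stereocentre that the sulfide does not retain. Both products are neutral molecules without formal charges. In dimethyl sulfide `C[S:6][CH3:8]`, C8 is a methyl carbon that bears the former H2. The other product is the alkene `C[C:9](C)=[CH2:2]`, in which C2-C9 rises to a double bond, with C2 as the methylene end. Both reaction energies are differences between the separate, relaxed molecules of the two sides, product side less reactant side; the class is one in which one molecule becomes two; the geometries, the harmonic frequencies and the energies all come from one level, B3LYP-D3(BJ)/def2-SVP in the gas phase. For this step the calculation gives a reaction energy of -31.1 kcal/mol in electronic energy and of -32.3 kcal/mol with zero-point energy: its correction is -1.2 kcal/mol. Every vibration keeps some energy even at absolute zero, its zero-point energy; where one molecule splits, some of its vibrations turn into translation and rotation of the two parts, which takes from the product side's zero-point energy. Over all 8,144 computed steps in which one molecule becomes two, whatever their class, none larger than 24 non-hydrogen atoms, the corrections have their median at -3.8 kcal/mol; -5.0 kcal/mol to -2.4 kcal/mol holds four in five; for a step whose class is not counted, that gives: electronic reaction energy less 3.8 kcal/mol, margin 1.4 kcal/mol. In this class by itself 50 steps are counted: a median correction of -1.2 kcal/mol, with four in five from -1.7 kcal/mol to -1.0 kcal/mol; this step lies inside that range. To estimate the reaction energy with zero-point energy of a further step of this class, take 1.2 kcal/mol off its electronic reaction energy and allow 0.5 kcal/mol, that range's farthest reach from its median; such a margin covers the correction alone and says nothing of how accurate either reaction energy is. On this step the coarser rule gives -34.9 kcal/mol against -32.3 kcal/mol computed: 2.6 kcal/mol apart, outside the coarser rule's margin of 1.4 kcal/mol. With the class's median, -31.1 kcal/mol less 1.2 kcal/mol, the estimate for this step, -32.3 kcal/mol, meets the computed value to the tenth; the nearer estimate is the class's.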